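What changes between the two sides of this step, atom by atom?

Start with the groups at the reacting atoms in `CC(=O)/[CH:6]=[N+:1](/C)[O-:3].CC(=O)O[CH:4]=[CH2:2]>>CC(=O)O[C@@H:4]1[C@H:6](C(C)=O)[N:1](C)[O:3][CH2:2]1`. On the left, C6 bears an acetyl group and one hydrogen and is double-bonded to N1. N1 bears a methyl group and a positive formal charge, and O3, bonded to N1, has a negative formal charge. The other molecule is an alkene with a double bond between C4 and C2: C4 bears an acetoxy group and one hydrogen, and C2 is a methylene end.

The step drawn here, read from left to right, is a 1,3-dipolar cycloaddition of a nitrone to an alkene.

On the right stands one molecule, built on a saturated ring of five atoms: N1, O3, C2, C4 and C6. Two bonds form: C6-C4 closes one side of the ring, and O3-C2 closes the other. C6-N1 drops to a single bond, and C4-C2 drops to a single bond. Both formal charges are gone on the right: N1 has three single bonds, to its methyl group, to O3 and to C6, and O3 has two, to N1 and to C2. The acetyl group and the acetoxy group now stand on adjacent ring atoms. C4 and C6 are both stereocentres in the product as drawn.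

The comparison is of electronic energies in the gas phase; one set of geometries, optimised at B3LYP-D3(BJ)/def2-SVP, serves both levels; reaction energies are differences between the separate, relaxed molecules of the two sides. This step's reaction energy reads -26.5 kcal/mol at B3LYP-D3(BJ)/def2-SVP and -31.6 kcal/mol at ωB97M-V/def2-TZVP; the shift is -5.1 kcal/mol. Over 482 counted steps of this class, shifts run from -6.0 kcal/mol to -2.4 kcal/mol in eight cases of ten, with a median of -3.8 kcal/mol; among those counted, this step lies inside that span. On a further step of the class, take 3.8 kcal/mol off the value at B3LYP-D3(BJ)/def2-SVP, and the result estimates its reaction energy at ωB97M-V/def2-TZVP, usually to within 2.2 kcal/mol, as far as that span reaches from the median; it is the shift's spread that the margin measures: how near either level comes to the true value is another matter. This step by the rule: -26.5 kcal/mol less 3.8 kcal/mol comes to -30.3 kcal/mol, against -31.6 kcal/mol at ωB97M-V/def2-TZVP; 1.3 kcal/mol apart, inside the margin.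

How often such an estimate holds was counted on some computed cases of the class; for further cases it may hold less often.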